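`CC(=O)[C:4]#[N+:6][O-:1].C[C:5]#[CH:9]`

The bonds at issue, C4-C9, O1-C5, N6-O1, C4-N6 and C9-C5, are read from the reaction as drawn: `CC(=O)[C:4]#[N+:6][O-:1].C[C:5]#[CH:9]>>CC(=O)[c:4]1[n:6][o:1][c:5](C)[cH:9]1`. The step drawn here, read from left to right, is a 1,3-dipolar cycloaddition of a nitrile oxide to an alkyne.

The nitrile oxide `CC(=O)[C:4]#[N+:6][O-:1]` carries an acetyl group on C4. C4 is joined by a triple bond to N6, which bears the formal positive charge, and N6 is joined by a single bond to O1, which bears the formal negative charge. The bonds within the acetyl group are untouched in this step. The alkyne `[CH:9]#[C:5]C` is propyne: C5 bears a methyl group, C9 bears one hydrogen, and a triple bond joins the two carbons.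

Two bonds form, each between an end of the three-atom unit of the nitrile oxide and a carbon of the alkyne. C4-C9 joins the carbon of the nitrile oxide to the hydrogen-bearing carbon of the alkyne, and O1-C5 joins the oxygen to the methyl-bearing carbon. C4-N6 drops to a double bond as drawn, and C9-C5 drops to a double bond as drawn. N6-O1 is drawn as a single bond on both sides of the arrow, and the formal charges on N6 and O1 are absent from the product. No bond is broken as drawn, and every atom of both reactants stays in the product.

The product `CC(=O)[c:4]1[cH:9][c:5](C)[o:1][n:6]1` is an isoxazole, a new five-membered ring in which C4 keeps the acetyl group, C5 keeps the methyl group and C9 keeps its hydrogen.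

Counted from the separated molecules: electronic energies, gas phase, geometries from B3LYP-D3(BJ)/def2-SVP throughout. This step's barrier is 11.7 kcal/mol at M06-2X/def2-TZVP and 10.2 kcal/mol at ωB97M-V/def2-TZVP: it moves by -1.5 kcal/mol. Of its class 107 steps are computed alike: for them that move has a median of -2.9 kcal/mol, and eight of ten lie between -3.8 kcal/mol and -1.5 kcal/mol: this step lies at the upper edge of that span. For a next step of this class computed alike: add the class's median to the barrier at M06-2X/def2-TZVP and allow for 1.4 kcal/mol: so near the sum came to the barrier at ωB97M-V/def2-TZVP in eight of ten or more of these steps. On this step itself 11.7 kcal/mol with the median added gives 8.8 kcal/mol, 1.4 kcal/mol from the 10.2 kcal/mol at ωB97M-V/def2-TZVP: within that allowance.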